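`C1CC(/[C:1]([CH3:3])=[CH:5]/[CH:6]=[O:8])C1`

H3-O8 has to be made and H3-C3 has to be broken in `C1CC(/[C:1]([CH3:3])=[CH:5]/[CH:6]=[O:8])C1>>C1CC([C:1](=[CH2:3])/[CH:5]=[CH:6]\[OH:8])C1`. As drawn, from left to right, this step is a [1,5] sigmatropic shift of hydrogen from a methyl group, cis to the carbonyl group, to the oxygen of an enone or enal, giving a dienol.

What is the reactant? It is an enal: the aldehyde carbon C6 carries O8 and is joined to C5, and C5 is double-bonded to C1. C1 carries the methyl carbon C3, which holds H3, and a cyclobutyl ring of four carbons. C5 and C6 each carry one hydrogen.

What is the product? It is a dienol. H3 passes from C3 to O8, which becomes a hydroxyl oxygen on C6. C3-C1 rises to a double bond, and C3 is a methylene end with two hydrogens. C1-C5 drops to a single bond. C5-C6 rises to a double bond, drawn with C1 and O8 cis. C6-O8 drops to a single bond.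

The zero of every barrier is the reactant at its lowest located minimum; all barriers rest on electronic energies from B3LYP-D3(BJ)/def2-SVP; the structures are the gas-phase ones throughout, and a solvent model is laid on them in single-point calculations. This step's barrier is 28.0 kcal/mol in the gas phase and 29.1 kcal/mol in a conductor-like polarizable continuum model of acetonitrile, a shift of +1.1 kcal/mol with the change of medium. In the class as counted, 169 steps, the shifts centre on a median of +1.1 kcal/mol, with eight of ten inside +0.7 kcal/mol to +1.5 kcal/mol; this step is one of the counted; it lies within that span. As for a further step of this class, to get the barrier in the conductor-like model of acetonitrile, add 1.1 kcal/mol to the one in the gas phase, plus or minus 0.4 kcal/mol, the span's greatest distance from the median; no error of a continuum model is in that margin, only the spread of the shift. For the step at hand, 28.0 kcal/mol plus 1.1 kcal/mol gives 29.1 kcal/mol, the very value computed in the conductor-like model of acetonitrile, to the tenth; had nothing been added, 1.1 kcal/mol would lie between the two.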